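`[N-:2]=[N+:4]=[O:9].C=CCN1C(=O)[CH:3]=[CH:6]C1=O`

Five atoms make up the ring in which the bonds change: O9, N4 and N2 of `[N-:2]=[N+:4]=[O:9]`, and C3 and C6 of `C=CCN1C(=O)[CH:3]=[CH:6]C1=O`. O9-C3 forms and N2-C6 forms, and the product `C=CCN1C(=O)[C@H:3]2[O:9][N:4]=[N:2][C@H:6]2C1=O` holds the new ring beside the imide ring. The allyl group on the imide nitrogen keeps its own double bond throughout.

How high is the saddle point of this step, and what exactly does such a figure count? A convention comes before any answer: barriers are counted from the separated molecules; unless something else is named they are given in electronic energy, in the gas phase, at ωB97M-V/def2-TZVP//B3LYP-D3(BJ)/def2-SVP. Under that convention the calculation finds a barrier in electronic energy above the separated molecules at ωB97M-V/def2-TZVP//B3LYP-D3(BJ)/def2-SVP in the gas phase that comes to 29.3 kcal/mol.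

What does the vibrational ground state add? With it the step shows a barrier in electronic energy with zero-point energy above the separated molecules at ωB97M-V/def2-TZVP//B3LYP-D3(BJ)/def2-SVP in the gas phase that comes to 30.0 kcal/mol. The thermal terms come next, and they lead to a barrier in enthalpy above the separated molecules at ωB97M-V/def2-TZVP//B3LYP-D3(BJ)/def2-SVP in the gas phase that comes to 29.3 kcal/mol.

What becomes of the figure once two molecules are counted as turning into one saddle point? The harmonic treatment yields a barrier in free energy (harmonic, 1 atm) above the separated molecules at ωB97M-V/def2-TZVP//B3LYP-D3(BJ)/def2-SVP in the gas phase that comes to 40.5 kcal/mol. As a step between kinds of energy, going from electronic energy to free energy (harmonic, 1 atm) at B3LYP-D3(BJ)/def2-SVP in the gas phase raises the barrier, counted from the separated molecules, by 11.3 kcal/mol.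

How are the softest vibrations to be handled? In the treatment after Grimme the entropy of every vibration is placed between that of a harmonic oscillator and that of a free rotor, the softer the vibration the closer to the rotor, while zero-point energy and enthalpy stay harmonic. Handled this way, the step has a barrier in free energy (low modes after Grimme, 1 atm) above the separated molecules at ωB97M-V/def2-TZVP//B3LYP-D3(BJ)/def2-SVP in the gas phase that comes to 41.2 kcal/mol.

Which standard state is meant? At the other standard state the same treatment gives a barrier in free energy (low modes after Grimme, 1 M) above the separated molecules at ωB97M-V/def2-TZVP//B3LYP-D3(BJ)/def2-SVP in the gas phase that comes to 39.3 kcal/mol.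

What do other functionals and another basis set say about the same geometries? Side by side, with the saddle point and the minima on both sides kept as optimised at B3LYP-D3(BJ)/def2-SVP, the barrier in electronic energy above the separated molecules in the gas phase comes to 24.4 kcal/mol at B3LYP-D3(BJ)/def2-SVP, 27.7 kcal/mol at B3LYP-D3(BJ)/def2-TZVP, 32.5 kcal/mol at M06-2X/def2-TZVP, 26.8 kcal/mol at PBE0-D3(BJ)/def2-TZVP and 29.3 kcal/mol at ωB97M-V/def2-TZVP. Against the level of the geometry itself, set against B3LYP-D3(BJ)/def2-SVP, B3LYP-D3(BJ)/def2-TZVP//B3LYP-D3(BJ)/def2-SVP raises the barrier, counted from the separated molecules, by 3.3 kcal/mol, both in electronic energy in the gas phase. For another functional, set against B3LYP-D3(BJ)/def2-SVP, PBE0-D3(BJ)/def2-TZVP//B3LYP-D3(BJ)/def2-SVP raises the barrier, counted from the separated molecules, by 2.3 kcal/mol, both in electronic energy in the gas phase. For a third, set against B3LYP-D3(BJ)/def2-SVP, M06-2X/def2-TZVP//B3LYP-D3(BJ)/def2-SVP raises the barrier, counted from the separated molecules, by 8.0 kcal/mol, both in electronic energy in the gas phase.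

Does a surrounding medium move the saddle point relative to the free molecules? For the polar medium, going from the gas phase to the SMD (solvation model based on density) continuum model of acetonitrile at B3LYP-D3(BJ)/def2-SVP, in electronic energy, moves the barrier, counted from the separated molecules, by 0.2 kcal/mol, which counts as about the same. With the other continuum model, going from the gas phase to a conductor-like polarizable continuum model of acetonitrile at B3LYP-D3(BJ)/def2-SVP, in electronic energy, moves the barrier, counted from the separated molecules, by 0.8 kcal/mol, which counts as about the same. For the second medium, going from the gas phase to the SMD (solvation model based on density) continuum model of toluene at B3LYP-D3(BJ)/def2-SVP, in electronic energy, moves the barrier, counted from the separated molecules, by 0.1 kcal/mol, which counts as about the same, and going from the gas phase to a conductor-like polarizable continuum model of toluene at B3LYP-D3(BJ)/def2-SVP, in electronic energy, moves the barrier, counted from the separated molecules, by 0.5 kcal/mol, which counts as about the same.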